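Start with what is drawn: `[CH:6](=[CH:3]\C1CCc2ccccc2C=1Cl)/C(N[C@H](C(=O)OC)C(C)C)=O.C1[CH:1]=[CH:5][CH:7]=[CH:8]1>>N([C@H](C(OC)=O)C(C)C)C([C@@H:6]1[C@@H:3](C2CCc3ccccc3C=2Cl)[C@H:1]2C[C@@H:8]1[CH:7]=[CH:5]2)=O`. The substrate has a double bond between C6 and C3. C6 bears the amide carbonyl, and C3 bears a ring alkene that carries chlorine. The amide nitrogen carries a carbon with an ester group and an isopropyl group. In the cyclopentadiene, C1-C5 and C7-C8 are double bonds, and a methylene carbon closes the ring between C1 and C8. In the product C3-C1 and C6-C8 are new bonds, C5-C7 is a double bond, and C6-C3, C1-C5 and C7-C8 are single bonds. Read left to right, the step is a Diels-Alder reaction.

What has to be known? How long are the two forming bonds at the transition state, and how large is the barrier?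

The forecaster had the structures, the bonds that change, the method and the questions, but no number. The forecaster judged that the amide should pull only weakly on the alkene because nitrogen donation weakens its carbonyl. It reasoned that the diene terminus should attack the carbon remote from the carbonyl and that the C3-C1 bond should develop early. The forecaster thought that the ring and chlorine on C3 would obstruct the approach. It also expected that this conjugated group would share the developing character at C3. It concluded that the two forming bonds should differ moderately, with C3-C1 somewhat shorter than C6-C8.

On the barrier, the forecaster reasoned that the cyclopentadiene should pay no penalty for its shape because its ring locks it. It expected a cost from a disubstituted, weakly activated alkene that would lose conjugation with both flanking groups. The forecaster argued that contact between the bound partners should be partly given up, while some of it should persist.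

What can test all this? Both geometries and energies were produced by OrbMol v2, a neural network potential. The potential was fitted to ωB97M-V/def2-TZVPD. A small network taught on related steps at the potential's target DFT level corrected geometries and energies alike. Barriers count from the two partners' complex, in gas-phase electronic energy.

How long are the forming bonds? The optimised structure has C3-C1 measuring 2.13 Å at the saddle point. The forecast of 2.19 Å for C3-C1 was 0.06 Å too long. The other new bond appears as C6-C8 at 2.24 Å at the saddle point. The forecast of 2.31 Å for C6-C8 proved 0.07 Å too long. Set side by side, C6-C8 at the saddle, 2.24 Å, is longer than C3-C1, 2.13 Å.

Lengths alone leave open how much bonding is present, and that needs a measure. GFN2-xTB supplied both the charges and the Wiberg bond orders. What do the forming bonds show? The saddle point has C3-C1 with a bond order of 0.35 in the transition structure and C6-C8 with a bond order of 0.31. What of the bonds in the reacting frame? The cyclopentadiene chain shows C1-C5 with a bond order of 1.44, C5-C7 with a bond order of 1.41 and C7-C8 with a bond order of 1.47. The substrate's alkene carbons show C6-C3 with a bond order of 1.41.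

Which way has charge moved between the partners? The substrate has taken up electron density at the transition state, and the cyclopentadiene has given up electron density at the transition state.

What are the new bonds like on the product side? That structure has C3-C1 measuring 1.57 Å at the path's end and C6-C8 at 1.57 Å at the path's end.

Now the energies. The step comes with a -16.6 kcal/mol reaction energy from one end of the path to the other. What remains is the height of the climb. The transition state poses a 21.3 kcal/mol barrier. The blind guess of 19.0 kcal/mol for the barrier lay 2.3 kcal/mol too low. Only one starting arrangement and conformer of the partners was followed. The carbonyl group on the alkene lies under the diene (endo), and the other approach is not told here.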